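The forecaster saw the drawn structures and the bonds that change, and it saw no number of the calculation. The step as drawn is `Cc1c(C)c2c(c(C)c1O)CC[C@@](C)(C[N@@H+:3](CCCCc1ccccc1)[C@:1](Oc1ccccc1)(OC(C)(C)C)[O-:7])O2.c1cc[nH:9][c:5](c1)=[O:11]>>c1(c(c(c(c2c1CC[C@](C[N:3](CCCCc1ccccc1)[C@:1]([OH:7])(Oc1ccccc1)OC(C)(C)C)(C)O2)C)C)O)C.c1c[n:9][c:5]([OH:11])cc1`. In the reactants, the carbon C1 carries four single-bonded neighbours: O7, N3, a phenoxy group and a tert-butoxy group. O7 bears a formal negative charge, and N3, which holds H3, bears a formal positive charge. N3 is also joined to a four-carbon chain ending in a phenyl ring and to a methylene group attached to a bicyclic ring system. The pyridone has H9 on its ring nitrogen N9 and the carbonyl oxygen O11 on C5. In the products, the former H9 is bonded to O7 and the former H3 to O11. Two bonds break, N3-H3 and N9-H9, and two bonds form, O7-H9 and H3-O11. In kind, the step is a proton relay via 2-pyridone which converts a zwitterionic tetrahedral adduct into the neutral one.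

The forecaster reasoned that the separated charges on N3 and O7 would be very costly in the gas phase. Although it mistook the tautomer formed from the pyridone for the less favourable one (in the gas phase the hydroxypyridine is slightly more stable), it expected neutralisation to release a great deal of energy. That driving force should mean an early, low barrier. The forecaster pictured a tightly bound pair of reactants with H9 pulled toward O7 and H3 leaning toward O11. It judged O7 to be the strongest base present. It expected one concerted but asynchronous motion with H9 moving first. The forecaster reasoned that developing pyridonate character would then pull H3 off N3. N9-H9 should be clearly stretched at the transition state, with H9 nearly shared with O7. H3 should stay closer to N3 while its bond to O11 should be forming. The forecaster argued that the barrier would mainly reflect hydrogen motion within short contacts.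

Geometries and energies are those of a neural network potential, OrbMol v2. Values are gas-phase electronic energy, counted from the minimum on the reactant side; at the start of the path the molecules form one complex. The height of the climb comes out as a barrier of 10.4 kcal/mol. The blind forecast of 3.5 kcal/mol for the barrier was 6.9 kcal/mol too low. The same step has a reaction energy of 3.8 kcal/mol, between the two end minima, with the products still together as one complex. At this level and between these minima the step is uphill, so the guess of a large release of energy did not hold. The barrier is counted from one conformer and arrangement of the partners, and a lower one may exist.

GFN2-xTB yielded the bond orders, of Wiberg's kind. The geometry of the saddle point is best read proton by proton. For H9, the calculation places N9-H9 at 1.03 Å in the path's first minimum and N9-H9 at 1.56 Å at the transition state. The guess of 1.30 Å for N9-H9 lay 0.26 Å too short. The same bond has an N9-H9 bond order of 0.17. At O7, the optimised structure has O7-H9 measuring 1.04 Å at the saddle and an O7-H9 bond order of 0.68, and the computed products have O7-H9 measuring 1.00 Å at the product end. The heavy atoms carry numbers as well. At C1 the saddle point shows a C1-O7 bond order of 1.08 at the saddle and an N3-C1 bond order of 0.84. The pyridone ring contributes an O11-C5 bond order of 1.31. The other proton is H3. On N3, the calculation gives N3-H3 at 1.03 Å at the start of the path and N3-H3 at 1.22 Å at the transition state. Bond orders at this proton come to an N3-H3 bond order of 0.52 and an H3-O11 bond order of 0.35. The bond to O11 has H3-O11 measuring 0.99 Å at the product end, beside H3-O11 at 1.31 Å in the transition state. The forecast of 1.40 Å for H3-O11 was 0.09 Å too long. The potential mimics ωB97M-V in def2-TZVPD. The energy of the saddle point was lowered by three tenths of a kcal/mol, to match DFT on like steps. Zero-point energy is missing from the electronic energies, and a hydrogen moves in this step.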